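Note to self, reading the groups straight off the drawing: `C[C:5]#[N+:8][CH2-:7].CS[CH:3]=[CH2:1]>>CS[C@@H:3]1[CH2:7][N:8]=[C:5](C)[CH2:1]1`. In the three-atom partner, `[CH2-:7][N+:8]#[C:5]C`, C5 carries a methyl group and is triply bonded to N8, which bears the formal plus charge. N8 is joined to C7, a methylene end with the formal minus charge. So this chain has a charged carbon at one end and a methyl-bearing carbon at the other. The vinyl partner, `[CH2:1]=[CH:3]SC`, has sulfur on C3, and that sulfur carries a methyl group of its own. C1 is the bare methylene end of the double bond, with no substituent.

Now the connections. In the product, `CS[C@@H:3]1[CH2:7][N:8]=[C:5](C)[CH2:1]1`, C5 is bonded to C1 and C7 is bonded to C3, so two bonds form, C5-C1 and C7-C3. That closes a five-membered ring running C3, C7, N8, C5, C1, with nitrogen as its one heteroatom. Note the pairing: the charged methylene end ends up on the sulfur-bearing carbon, and the methyl-bearing carbon ends up on the bare methylene end. C1 therefore stands in the ring between C3 and C5, and C7 stands between C3 and N8. The nitrogen is drawn with a double bond to the methyl-bearing ring carbon, and both formal charges are gone from the drawing.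

Each number in a solvent rests on single points at the gas-phase geometries, in electronic energy at B3LYP-D3(BJ)/def2-SVP, and is set against the gas phase; the barrier is counted from the complex of the two partners; up to 0.5 kcal/mol counts as about the same. For this ring closure the calculation finds a barrier of 10.8 kcal/mol in the gas phase. The methylthio group stays on C3 throughout, outside the ring as drawn. The conductor-like model raises the barrier by 0.7 kcal/mol in acetonitrile and raises it by 0.5 kcal/mol in toluene: the second counts as about the same as in the gas phase. C3 in the product holds four different groups: hydrogen, sulfur, C1 and C7. SMD raises the barrier by 0.8 kcal/mol in acetonitrile and raises it by 0.2 kcal/mol in toluene: the second counts as about the same as in the gas phase. Which of the two continuum models is used, the conductor-like one or SMD, moves the barrier by no more than 0.5 kcal/mol for either solvent. By charge is meant the IAO charge. As drawn, the labelled atoms are C1 and C3 of the vinyl group and C5, N8 and C7 of the three-atom chain: C5-C1 and C7-C3 form, C1-C3 drops to a single bond, and C7-N8 is drawn single on both sides. The labelled atoms bear about as much charge, whatever its sign, at the transition state as at the reactant end of the path. Take 100 steps computed alike whose labelled atoms bear about as much charge, signs aside, at the transition state: acetonitrile in the conductor-like model lowers the barrier in 51 of them, leaves it about the same in 33 and raises it in 16; this step is among the 16 with the higher barrier; in SMD acetonitrile raises this step's barrier.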